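`C[C:4]#[N+:1][C-:7](C)[C:6](C)=[O:2]>>C[c:4]1[n:1][c:7](C)[c:6](C)[o:2]1`

`COC[C-:7]([N+:1]#[C:4]C)[C:6](C)=[O:2]>>COC[c:7]1[n:1][c:4](C)[o:2][c:6]1C`

The pair shown is made of two reactions of a single class: each time, from left to right as drawn, a ring closure of a C-acyl nitrile ylide to an oxazole.

One change separates the two: the group on C7 is a methyl group in the methyl member and a methoxymethyl group in the methoxymethyl member. Left-hand side, both members: an open chain, with a nitrile ylide unit joined to an acetyl group. C4 is triple-bonded to N1, N1 carries the plus charge, C7 carries the minus charge, and C6 is double-bonded to O2. Right-hand side, both members: an oxazole. That's a neutral ring of five atoms, one of them oxygen and one nitrogen. New on the right-hand side is C4-O2, which closes the ring through O2, C4, N1, C7 and C6. No bond between these atoms is gone outright. Reading the ring in its alternating drawing, C6-O2 drops to a single bond, C4-N1 drops to a double bond, and C7-C6 rises to a double bond. The formal charges on N1 and C7 are gone. Note for later: the changed group sits on C7 on each side, so it is on an atom whose bond changes, namely C7-C6. C7 stands next to C6 and to N1, and those two are bonded to O2 and C4, the ends of the new bond.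

A reaction energy is, for both members, the difference between the reactant and the product, each at its lowest located minimum, left-hand side subtracted from right-hand side; two reaction energies within 1.0 kcal/mol of each other are too close to call; otherwise the more negative one is named as the lower; neither kind of energy has structures of its own: structures and harmonic frequencies are those of B3LYP-D3(BJ)/def2-SVP; what is compared throughout is the reaction energy at B3LYP-D3(BJ)/def2-SVP in the gas phase; each free energy is that of ideal gases at 1 atm and 298.15 K.

The reaction energies in electronic energy are -44.0 kcal/mol (the methyl member) and -41.7 kcal/mol (the methoxymethyl member); the two differ by 2.3 kcal/mol, with the methyl member the lower.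

The methyl member has a reaction energy of -39.6 kcal/mol in free energy, the methoxymethyl member one of -37.3 kcal/mol; the difference comes to 2.3 kcal/mol, and the lower value belongs to the methyl member.

The methoxymethyl member's reaction energy less the methyl member's equals the energy of an exchange on paper, in which the methoxymethyl member's reaction runs forwards and the methyl member's backwards.

As the kind of energy changes, the methyl member's reaction energy shifts by +4.4 kcal/mol, the methoxymethyl member's by +4.4 kcal/mol; the difference is +2.3 kcal/mol both times: unchanged to the tenth.

Within the class (40 counted pairs from 41 reactions), 0.7 kcal/mol is the median size of a difference's change, 4.3 kcal/mol that of a reaction energy's shift; in eight pairs out of ten the change is 1.2 kcal/mol or less; a lower member can be named in electronic energy in 29 pairs: in free energy the same member is lower in 23, the other in none, and the call is too close in 6; this pair is one of the pairs counted for the class.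

For one more pair from the class, the difference in electronic energy is kept as the estimate in free energy, with 1.2 kcal/mol either way covering eight cases out of ten; the lower member stays the lower in 23 of 29 pairs that can be ranked; single reaction energies are shifted at least twice as much, 4.3 kcal/mol against 0.7 kcal/mol in the median; what is measured is the change of the kind of energy, not the error of the harmonic treatment.

In this pair the difference is the same to the tenth at both settings, within the rule's 1.2 kcal/mol; in electronic energy as in free energy, the lower reaction energy belongs to the methyl member.

How often such an estimate holds was counted on some computed cases of the class; for further cases it may hold less often.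

On the same geometries the more reliable ωB97M-V/def2-TZVP gives electronic reaction energies of -52.3 kcal/mol for the methyl member and -49.7 kcal/mol for the methoxymethyl member.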